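Two bonds have to break in `CC(=O)N[C@]1(C)C[C@H:6]2[CH:2]=[CH:3][C@@H:9]1[N:1]=[N:5]2>>CC(=O)N[C@]1(C)C[CH:6]=[CH:2][CH:3]=[CH:9]1.[N:5]#[N:1]`: C6-N5 and N1-C9. Nothing new has to be joined, since every bond of the products links atoms that are already neighbours in the reactant. The rest is a change of order: C6-C2 and C9-C3 each rise to a double bond, C3-C2 drops to a single bond, and N5-N1 rises to a triple bond. The two nitrogens leave as `N#N`, and the six-membered carbon ring remains as `CC(=O)N[C@@]1(C)C=CC=CC1`, with the methyl group and the amide nitrogen on one carbon. As drawn, from left to right, this step is a retro-Diels-Alder loss of dinitrogen from the bridged adduct of an azine and an alkene or allene.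

All of this can be read from the drawing, and none of it says what the step costs. A sceptic wants a height, and a height belongs to a level. The saddle point and the minima on both sides were optimised once, at B3LYP-D3(BJ)/def2-SVP; every other level here is a single point on those structures. What does the dispersion term do to the barrier? What does the change to the third level do? And what are the barriers themselves?

Energies are read against the setting, unless another is named: electronic energy, B3LYP-D3(BJ)/def2-SVP, the gas phase, with a barrier measured from the minimum at the reactant end of the path. The dispersion term comes up for inspection at once. At B3LYP-D3(BJ)/def2-SVP, in electronic energy, the D3(BJ) dispersion term moves the barrier, counted from the minimum at the reactant end of the path, by 0.2 kcal/mol: the two values count as about the same. The third level is the next thing to check. In electronic energy in the gas phase, the change from B3LYP-D3(BJ)/def2-SVP to M06-2X/6-31G(d)//B3LYP-D3(BJ)/def2-SVP raises the barrier, counted from the minimum at the reactant end of the path, by 2.8 kcal/mol.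

Shifts alone leave the heights unknown, so the heights have to be named one by one, in the same order. The step from `CC(=O)N[C@]1(C)C[C@H]2C=C[C@@H]1N=N2` faces a barrier that comes to 6.3 kcal/mol above the minimum at the reactant end of the path, in electronic energy at B3LYP-D3(BJ)/def2-SVP in the gas phase. The single point with the dispersion term left off brings a barrier that comes to 6.1 kcal/mol above the minimum at the reactant end of the path, in electronic energy at B3LYP/def2-SVP//B3LYP-D3(BJ)/def2-SVP in the gas phase. The remaining single point brings a barrier that comes to 9.1 kcal/mol above the minimum at the reactant end of the path, in electronic energy at M06-2X/6-31G(d)//B3LYP-D3(BJ)/def2-SVP in the gas phase.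

One question is still open: where do the products end up, level by level? Taken in the same order, the step comes out with a reaction energy that comes to -37.1 kcal/mol between the minima at the two ends of the path, in electronic energy at B3LYP-D3(BJ)/def2-SVP in the gas phase. Next stands a reaction energy that comes to -40.1 kcal/mol between the minima at the two ends of the path, in electronic energy at B3LYP/def2-SVP//B3LYP-D3(BJ)/def2-SVP in the gas phase. The remaining entry is a reaction energy that comes to -34.8 kcal/mol between the minima at the two ends of the path, in electronic energy at M06-2X/6-31G(d)//B3LYP-D3(BJ)/def2-SVP in the gas phase.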